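`CC(C)/[CH:9]=[N+:1](/C)[CH2-:6].CC[C:2]#[CH:5]`

Question: what happens to the barrier of this ring closure when the ethyl group on C2 of the alkyne is replaced by a chloro group?

The ethyl member is drawn as `CC(C)/[CH:9]=[N+:1](/C)[CH2-:6].CC[C:2]#[CH:5]>>CC[C:2]1=[CH:5][CH2:6][N:1](C)[C@H:9]1C(C)C`. Its alkyne, `CC[C:2]#[CH:5]`, carries the ethyl group on C2 and a hydrogen on C5. Its other partner, `CC(C)/[CH:9]=[N+:1](/C)[CH2-:6]`, brings the methylene end C6 and the carbon C9, which bears an isopropyl group, with a methyl group on N1 between them. The chloro member is drawn as `CC(C)/[CH:9]=[N+:1](/C)[CH2-:6].Cl[C:2]#[CH:5]>>CC(C)[C@@H:9]1[N:1](C)[CH2:6][CH:5]=[C:2]1Cl`, with the alkyne `Cl[C:2]#[CH:5]`, and it has a chloro group on C2 in place of the ethyl group. The varied group therefore sits directly on a reacting atom, at one end of the new bond C9-C2. The other new bond, C6-C5, closes a ring of five atoms. In the drawn product, C2-C5 is a double bond, and C9-N1 has dropped to a single bond.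

The forecaster reasoned that the partner with the methylene end would be strongly electron-rich. It thought that the barrier would depend on how low the empty orbital of the alkyne lay. The chloro group was expected to pull electron density out of the triple bond and to make C5 more receptive to C6. The ethyl group was expected to act as a mild donor with the opposite effect. The forecaster concluded that the chloro member would have the lower barrier. It guessed a value for the gap between the two barriers.

Energies are given in electronic energy at ωB97M-V/def2-TZVP//B3LYP-D3(BJ)/def2-SVP in the gas phase and a barrier is counted from the separated molecules, unless something else is named. The blind forecast that the chloro member would have the lower barrier holds: the barrier in electronic energy above the separated molecules at ωB97M-V/def2-TZVP//B3LYP-D3(BJ)/def2-SVP in the gas phase for the chloro member, -0.2 kcal/mol, is lower than that for the ethyl member, 2.9 kcal/mol. On the size of the gap, the blind forecast of 3.0 kcal/mol for the gap by which the chloro member would lie below the other, both barriers taken in electronic energy above the separated molecules at ωB97M-V/def2-TZVP//B3LYP-D3(BJ)/def2-SVP in the gas phase, came out 0.1 kcal/mol too small, which counts as a hit. In the calculation, the barrier in electronic energy above the separated molecules at ωB97M-V/def2-TZVP//B3LYP-D3(BJ)/def2-SVP in the gas phase of the ethyl member lies 3.1 kcal/mol above that of the chloro member.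

Now to the transition states themselves. Bond orders are Wiberg bond orders in the IAO basis, at B3LYP-D3(BJ)/def2-SVP. The transition state is early in both members. At the bond that carries the varied group, C9-C2, and in the balance between the two new bonds, the two members are about the same in the share of its change in bond order that C9-C2 has made and the synchronicity, all at the transition state. At the other new bond, the share of its change in bond order that C6-C5 has made at the transition state of the ethyl member, 21%, is larger than that at the transition state of the chloro member, 15%. For the pair, on average the two forming bonds stand at 20% of their change in bond order at the transition state of the ethyl member, and on average the two forming bonds stand at 15% of their change in bond order at the transition state of the chloro member. Within each member, C9-C2 and C6-C5 are about equally far along at the transition state of the chloro member, and at the transition state of the ethyl member, C6-C5 and C9-C2 are about equally far along.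

At the end of the step, the reaction energy in electronic energy between the separate, relaxed molecules of the two sides at ωB97M-V/def2-TZVP//B3LYP-D3(BJ)/def2-SVP in the gas phase for the ethyl member, -86.4 kcal/mol, is higher than that for the chloro member, -94.6 kcal/mol. Returning to the barriers, the barrier in electronic energy above the separated molecules at B3LYP-D3(BJ)/def2-SVP in the gas phase for the chloro member, -3.3 kcal/mol, is lower than that for the ethyl member, -0.1 kcal/mol.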